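What does this step make and lose among its bonds, and what stands at its reacting atoms?

As drawn, `C[C:7]#[N+:3][N-:6][C:1](c1ccncc1)=[CH2:5]>>C[C:7]1=[N:3][N:6]=[C:1](c2ccncc2)[CH2:5]1` has a methyl group on C7 and a pyridine ring on C1, joined through the ring carbon opposite the ring nitrogen, while C5 is a terminal methylene. As drawn, from left to right, this step is a 1,5-electrocyclisation of an N-vinyl nitrile imine.

The reactant is an open molecule whose reacting atoms form a chain of five, running C7, N3, N6, C1, C5. It carries a formal plus charge on N3 and a formal minus charge on N6, with a triple bond between C7 and N3 and a double bond between C1 and C5. The product is a neutral molecule with a new five-membered ring of three carbons and two adjacent nitrogens. One bond is new: C7-C5 forms between the two ends of the chain and closes that ring. No link between two atoms is gone on the product side. Among the bonds of the chain, C1-C5 drops to a single bond and N6-C1 rises to a double bond, while C7-N3, triple on the left, stands double on the right. In the ring, C5 is a methylene bonded to both C1 and C7.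

One set of geometries, optimised at B3LYP-D3(BJ)/def2-SVP, serves both levels; a reaction energy is the difference between the reactant and the product, each at its lowest located minimum; electronic energies in the gas phase are used throughout. This step's reaction energy reads -40.4 kcal/mol at B3LYP-D3(BJ)/def2-SVP and -50.8 kcal/mol at ωB97M-V/def2-TZVP; that is a shift of -10.4 kcal/mol. Among the 133 steps counted for this class, the shift has a median of -11.2 kcal/mol, eight of ten from -12.4 kcal/mol to -10.3 kcal/mol; this step, one of those counted, lies inside that span. For a further step in this class, the reaction energy at ωB97M-V/def2-TZVP is estimated as the one at B3LYP-D3(BJ)/def2-SVP less 11.2 kcal/mol, with a margin of 1.2 kcal/mol, that span's farthest reach from its median; the margin is on the shift between the two levels alone, not on how accurate either level is. Applied to this step, the rule turns -40.4 kcal/mol into -51.6 kcal/mol (less 11.2 kcal/mol); the calculation at ωB97M-V/def2-TZVP has -50.8 kcal/mol, 0.8 kcal/mol away, inside the margin.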